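Which bonds have to be made and broken between the two sides of `[cH:11]1[cH:9][cH:5][n:1][n:10][cH:8]1.CC(=O)[C:3](C)=[CH2:4]>>CC(=O)[C@:3]1(C)[C@@H:8]2[CH:11]=[CH:9][C@@H:5]([N:1]=[N:10]2)[CH2:4]1`? As drawn, from left to right, this step is a Diels-Alder reaction of an azine with an alkene.

Two bonds form: C5-C4 and C8-C3. No connection between two atoms is broken; the remaining changes are changes of bond order in the drawing. C4-C3 drops to a single bond. N1-N10 rises to a double bond, and C11-C9 rises to a double bond. C5-N1, N10-C8, C9-C5 and C11-C8 each drop to a single bond.

The azine `[cH:11]1[cH:9][cH:5][n:1][n:10][cH:8]1` is pyridazine, a six-membered ring with two adjacent nitrogen atoms. Its nitrogen atoms are N1 and N10; C5 is bonded to N1 and C8 to N10, and each of these two carbons carries one hydrogen. The alkene `[CH2:4]=[C:3](C)C(C)=O` is a ketone whose double bond joins C3 and C4: C4 is a methylene end, and C3 carries a methyl group and an acetyl group.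

The product `CC(=O)[C@@:3]1(C)[CH2:4][C@H:5]2[CH:9]=[CH:11][C@@H:8]1[N:10]=[N:1]2` is a bicycle with C5 and C8 as bridgeheads, and its three two-atom bridges are N1-N10, C11-C9 and C4-C3. C3 carries the methyl group, the acetyl group, C4 and C8. C3, C5 and C8 are drawn as stereocentres.

A reaction energy is the difference between the separate, relaxed molecules of the two sides; the geometries come from B3LYP-D3(BJ)/def2-SVP and stay the same at both levels; all energies are electronic energies in the gas phase. For this step the calculation gives a reaction energy of -4.9 kcal/mol at B3LYP-D3(BJ)/def2-SVP and of 1.0 kcal/mol at B3LYP-D3(BJ)/def2-TZVP: the reaction energy shifts by +5.9 kcal/mol; the reaction energy's sign turns between the two levels. Over 586 counted steps of this class, the median shift is +6.0 kcal/mol, with eight of ten between +5.1 kcal/mol and +7.5 kcal/mol; this step is among those counted and lies inside that span. For a further step of this class, the reaction energy at B3LYP-D3(BJ)/def2-TZVP is estimated as the one at B3LYP-D3(BJ)/def2-SVP plus 6.0 kcal/mol, with a margin of 1.5 kcal/mol, that span's farthest reach from its median; the margin tells how well the one level can stand in for the other in this class, not how accurate either is. Worked on this step, -4.9 kcal/mol plus 6.0 kcal/mol makes 1.1 kcal/mol, where B3LYP-D3(BJ)/def2-TZVP gives 1.0 kcal/mol, 0.1 kcal/mol away, inside the margin. For steps of this kind the more reliable ωB97M-V/def2-TZVP puts the reaction energy about 10 kcal/mol lower than B3LYP-D3(BJ)/def2-TZVP does, which would make it about -9 kcal/mol for this step. In electronic energy the step is therefore downhill, not uphill.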